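`CC(=O)/[CH:6]=[CH:4]/[CH:2]=[CH2:8].CCC[CH:5]=[O:3]`

Notes on one step, for later. The diene carries an acetyl group on C6, and the carbonyl carbon of that group sits directly next to this reacting atom. At the other end of the diene, C8 is a methylene end with no substituent. In the aldehyde, C5 is the carbonyl carbon, bearing a propyl group and a hydrogen, and O3 is its oxygen. The step as drawn: `CC(=O)/[CH:6]=[CH:4]/[CH:2]=[CH2:8].CCC[CH:5]=[O:3]>>CCC[C@H:5]1[C@H:6](C(C)=O)[CH:4]=[CH:2][CH2:8][O:3]1`.

As drawn, from left to right, this step is a hetero-Diels-Alder reaction of a diene with a heterodienophile.

Reading across the arrow, two bonds form: C6-C5 and C8-O3. The product has a six-membered ring of C5, C6, C4, C2, C8 and O3, with the propyl group on C5 and the acetyl group on the neighbouring C6. In the drawing, C5-O3, C6-C4 and C2-C8 each drop to a single bond, and C4-C2 rises to a double bond.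

The saddle point in these notes is exo, with the acetyl carbonyl group s-trans to the C6-C4 double bond, and at it the reacting atoms form a ring of six. It and the minima on both sides were optimised at B3LYP-D3(BJ)/def2-SVP, and every other level here is a single point on those geometries.

How high is the barrier at each level? By how much, and in which direction, does the number differ once the level changes? And what happens to the reaction energy?

Unless something else is named, an energy here is an electronic energy at B3LYP-D3(BJ)/def2-SVP in the gas phase and a barrier is counted from the separated molecules.

Shifts come before the barriers. Computed on those geometries, in electronic energy in the gas phase, the change from B3LYP-D3(BJ)/def2-SVP to PBE0-D3(BJ)/def2-SVP//B3LYP-D3(BJ)/def2-SVP lowers the barrier, counted from the separated molecules, by 1.8 kcal/mol. The second single point is the other level: in electronic energy in the gas phase, the change from B3LYP-D3(BJ)/def2-SVP to ωB97M-V/def2-TZVP//B3LYP-D3(BJ)/def2-SVP raises the barrier, counted from the separated molecules, by 4.9 kcal/mol.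

For the barrier heights themselves, keeping the structures of the saddle point and of the minima on both sides as B3LYP-D3(BJ)/def2-SVP gave them, the barrier in electronic energy above the separated molecules in the gas phase is 21.5 kcal/mol at B3LYP-D3(BJ)/def2-SVP, 19.7 kcal/mol at PBE0-D3(BJ)/def2-SVP and 26.4 kcal/mol at ωB97M-V/def2-TZVP.

Now the two ends of the step, product against the separated diene and aldehyde. For the step as a whole the calculation gives a reaction energy of -20.9 kcal/mol at B3LYP-D3(BJ)/def2-SVP in the gas phase, in electronic energy, between the separate, relaxed molecules of the two sides. The single point on the same minima comes out at a reaction energy of -29.5 kcal/mol at PBE0-D3(BJ)/def2-SVP//B3LYP-D3(BJ)/def2-SVP in the gas phase, in electronic energy, between the separate, relaxed molecules of the two sides. The remaining single point gives a reaction energy of -22.5 kcal/mol at ωB97M-V/def2-TZVP//B3LYP-D3(BJ)/def2-SVP in the gas phase, in electronic energy, between the separate, relaxed molecules of the two sides.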